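Student: Where along the path does this rearrangement reach its top, and do the two sigma bonds change at one moment?

Tutor: Start with the drawing, `c1cc([C@@H:2]([O:9][CH:8]=[CH2:7])[CH:5]=[CH2:3])ccn1`. C2 is a carbon with three different neighbours besides its hydrogen. One is the pyridine ring, attached at the position across from the nitrogen. One is the vinyl group made of C5 and C3. One is the oxygen O9, which in turn carries the other vinyl group, C8 and C7. Count round from O9 through C2, C5, C3, then C7 and C8: these are the six reacting atoms, and at the transition state they make a ring of six atoms in a chair shape. In the product `c1cc(/[CH:2]=[CH:5]/[CH2:3][CH2:7][CH:8]=[O:9])ccn1` the chain has been rebuilt. C7-C3 forms. O9-C2 breaks. C8-O9 rises to a double bond, giving the aldehyde, and C2-C5 rises to a double bond next to the pyridine ring. C7-C8 drops to a single bond, and C5-C3 drops to a single bond.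

A forecaster who saw only these structures worked as follows. The forecaster reasoned that the pyridine ring on C2 should steady whatever character develops there as the oxygen leaves, and that the new alkene would end up conjugated with the ring. It expected the cleavage of O9-C2 to run ahead of the closing of C7-C3 for that reason. The forecaster argued that the carbonyl group gained in the product should pull the transition state toward the reactant side, so it guessed an early one. It expected the aryl group on C2 to bring the barrier below that of the parent allyl vinyl ether. The forecaster pictured one saddle point with no intermediate, so the path should run in a single stage.

Now walk the path itself. Two conventions come before the numbers: what follows is electronic energy at B3LYP-D3(BJ)/def2-SVP in the gas phase wherever nothing else is named, with each barrier counted from the minimum at the reactant end of the path, and bond orders are Wiberg bond orders in the IAO basis.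

Look at the two sigma bonds near the reactant end of the stretch: at 3% of the stretch of the path in which the bonds change the electronic energy at B3LYP-D3(BJ)/def2-SVP in the gas phase is 11.1 kcal/mol above the minimum at the reactant end of the path, with C7-C3 at 2.84 Å (bond order 0.03), O9-C2 at 1.48 Å (0.86).

Next, look at the same two bonds at the middle of the stretch and compare their bond orders for yourself: at 50% of that stretch the energy is 22.2 kcal/mol, with C7-C3 at 2.37 Å (bond order 0.36), O9-C2 at 2.04 Å (0.30).

As for the sequence of the two bonds, the blind forecast that O9-C2 would change before C7-C3 along the path holds: along the path C7-C3 lags behind O9-C2. The forecast that the path would run in one stage holds: the path runs in one stage.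

Between those two points lies the top of the path. On its location, the forecast that the transition state would be early does not hold: judged by how far the bond changes have come, the transition state is central.

How high is that top? The path's own level yields a 23.1 kcal/mol barrier in electronic energy above the minimum at the reactant end of the path at B3LYP-D3(BJ)/def2-SVP in the gas phase. A single-point energy on the same geometries comes out as a 29.3 kcal/mol barrier in electronic energy above the minimum at the reactant end of the path at ωB97M-V/def2-TZVP//B3LYP-D3(BJ)/def2-SVP in the gas phase. Regarding the height, the blind forecast of 26.0 kcal/mol for the barrier in electronic energy above the minimum at the reactant end of the path at B3LYP-D3(BJ)/def2-SVP in the gas phase was 2.9 kcal/mol too high.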